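A first thought on seeing the structures goes to where the two molecules can meet: `C/[N+:6]([CH2-:5])=[CH:4]/[C:9](C)=[O:1].CO[C:3]#[C:8]C>>CO[C:3]1=[C:8](C)[CH2:5][N:6](C)[C@@H:4]1[C:9](C)=[O:1]`. The step drawn here, read from left to right, is a 1,3-dipolar cycloaddition of an azomethine ylide to an alkyne. Partner A is `[CH2-:5]/[N+:6](C)=[CH:4]\[C:9](C)=[O:1]`, which bears O1, C4, C5, N6 and C9, and partner B is `C[C:8]#[C:3]OC`, which bears C3 and C8.

Read the drawing atom by atom. In partner A the nitrogen N6 carries a positive charge and a methyl group. The negative charge sits on the methylene carbon C5, and C4 carries a hydrogen and the acyl group built from C9 and O1. Partner B is a short alkyne: C3 carries a methoxy group and C8 carries a methyl group. Two bonds form, C4-C3 and C5-C8. The product holds a five-membered ring made of four carbons and one nitrogen. The triple bond of partner B appears there as a double bond, and the methoxy and methyl groups stay on it, while the C4-N6 double bond of partner A becomes a single bond.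

The forecaster reasoned that the acyl group would pull the acceptor orbital of the ylide toward C4, which is probably mistaken, as that orbital should be larger on C5. It reasoned that the methoxy group would push electron density toward C8. The forecaster thought that C4-C3 would join two substituted atoms and that their groups would get in each other's way. It expected this contact to lag and to stay stretched at the transition state. The forecaster expected C5-C8 to be the leading bond and to be clearly the shorter of the two.

For the height of the barrier, the forecaster judged the ylide to be a reactive partner by nature. It reasoned that the acyl group and the contact at the C4-C3 end would raise the barrier somewhat. It argued that bringing two molecules together would add a cost in free energy. The forecaster concluded that the whole step would be strongly exergonic, with two new bonds made in a ring. With so much energy released, the transition state should come early, and both forming bonds should still be long.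

Now to the molecule as the calculation has it. What sort of saddle point connects the two sides? It is the transition state in which the C9-O1 carbonyl group lies s-cis to the reacting C4-N6 double bond, with a single imaginary frequency of 321i cm-1. The path runs in one stage. Along the path C5-C8 and C4-C3 change together. Of the stretching of the two forming bonds in the imaginary mode, C5-C8 makes up 57%.

How long are the new contacts at that point? Start at the carbon bearing the acyl group, where the optimised structure has a C4-C3 distance of 2.38 Å at the transition state. The forecast of 2.58 Å for C4-C3 is 0.20 Å longer than the calculated value. At the methylene end the same structure has a C5-C8 distance of 2.45 Å. The forecast of 2.20 Å for C5-C8 is 0.25 Å shorter than the calculated value. Put side by side, C4-C3 at the transition state, 2.38 Å, is shorter than C5-C8, 2.45 Å. The finished ring has a C4-C3 distance of 1.52 Å at the product end of the path and a C5-C8 distance of 1.51 Å.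

The next question is how far the new bonds have come. Here by bond order is meant the Wiberg bond order in the IAO basis, by charge the IAO charge, at B3LYP-D3(BJ)/def2-SVP. The saddle point carries a bond order of 0.21 for C4-C3 at the transition state and a bond order of 0.22 for C5-C8. C4-C3 has made 21% of its change in bond order, and C5-C8 has made 22% of its change in bond order. The two forming bonds have made 21% of their change in bond order on average. C5-C8 and C4-C3 are about equally far along at the transition state. The blind forecast that the transition state would be early holds: the transition state is early.

The bonds around the new contacts deserve a look as well. In the ring atoms the saddle point also shows a bond order of 2.45 for C3-C8 at the transition state and a bond order of 1.42 for C5-N6. On the acyl side it shows a bond order of 1.14 for C4-C9 and a bond order of 1.70 for C9-O1.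

Which orbitals meet across the gap between the molecules? Turning to the frontier orbitals, the gap from the HOMO of partner B to the LUMO of partner A at B3LYP-D3(BJ)/def2-SVP, 4.9 eV, is smaller than the gap from the HOMO of partner A to the LUMO of partner B at B3LYP-D3(BJ)/def2-SVP, 6.7 eV. As for the flow of charge, partner A has given up 0.12 e of charge at the transition state, and partner B has taken up 0.12 e of charge at the transition state.

What remains is the price of reaching this structure. What follows is free energy (harmonic, 1 atm) at ωB97M-V/def2-TZVP on geometries from B3LYP-D3(BJ)/def2-SVP in the gas phase, with each barrier counted from the separated molecules, wherever nothing else is named. Bending the two molecules into their shapes at the saddle point comes first in that account, and the electronic distortion energy of partner A at B3LYP-D3(BJ)/def2-SVP in the gas phase, 8.6 kcal/mol, is smaller than that of partner B, 11.1 kcal/mol. Against this stands an electronic interaction energy of -15.9 kcal/mol between the two distorted partners at the transition state at B3LYP-D3(BJ)/def2-SVP in the gas phase. The electronic energy profile has a 3.7 kcal/mol barrier above the separated molecules, in electronic energy at B3LYP-D3(BJ)/def2-SVP in the gas phase. The barrier, counted from the separated molecules, rises by 1.9 kcal/mol on the way from the gas phase into the SMD (solvation model based on density) continuum model of toluene, at B3LYP-D3(BJ)/def2-SVP, in electronic energy. The barrier, counted from the separated molecules, rises by 3.0 kcal/mol on the way from the gas phase into the SMD (solvation model based on density) continuum model of acetonitrile, at B3LYP-D3(BJ)/def2-SVP, in electronic energy. For the whole step the calculation has a reaction energy that comes to -60.6 kcal/mol between the separate, relaxed molecules of the two sides, in free energy (harmonic, 1 atm) at ωB97M-V/def2-TZVP//B3LYP-D3(BJ)/def2-SVP in the gas phase. Last comes the climb itself in free energy. On the geometries optimised at B3LYP-D3(BJ)/def2-SVP, the saddle point's and those of the minima on both sides, the barrier in free energy (harmonic, 1 atm) above the separated molecules in the gas phase comes to 18.4 kcal/mol at B3LYP-D3(BJ)/def2-SVP, 18.8 kcal/mol at M06-2X/6-31G(d), 20.6 kcal/mol at PBE0-D3(BJ)/def2-TZVP, 24.1 kcal/mol at ωB97X-D/def2-TZVP and 21.5 kcal/mol at ωB97M-V/def2-TZVP. The blind forecast of 19.0 kcal/mol for the barrier in free energy (harmonic, 1 atm) above the separated molecules at ωB97M-V/def2-TZVP//B3LYP-D3(BJ)/def2-SVP in the gas phase lies 2.5 kcal/mol under the calculated value.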